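I put the drawing down before anything else: `CC[C@:11]12[CH:9]=[CH:8][C@H:6]([CH2:5][CH2:2]1)[C:10](C#N)=[C:1]2C#N>>CC[c:11]1[cH:9][cH:8][cH:6][c:10](C#N)[c:1]1C#N.[CH2:5]=[CH2:2]`.

The forecaster reasoned that the pull toward the arene would be strong. As drawn, from left to right, this step is a retro-Diels-Alder loss of an alkene from a bicyclooctadiene to an arene.

I read off the atoms. C11 carries the ethyl group and is bonded to C9, C1 and C2. C6 carries a hydrogen and is bonded to C8, C10 and C5. C5 and C2 make up the saturated bridge. C10 and C1 each carry a cyano group and are joined by a double bond. C9 and C8 are joined by the other double bond. Two bonds have to go: C11-C2 and C6-C5. C5-C2 rises to a double bond and leaves as ethylene. The carbons C11, C9, C8, C6, C10 and C1 stay behind as the ring of the arene. The ethyl group and the cyano groups stay where they are.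

Now I follow the forecaster. It reasoned that this pull should give an early transition state. It pictured the two bonds stretched and still short of cleavage there.

Then the two bonds. The forecaster reasoned that the quaternary C11 would weaken its bond to C2 more. It expected C11-C2 to be the longer of the two at the transition state. It expected C6-C5 to stretch less, with a hydrogen on C6. It guessed a length for each bond.

Then the barrier. The forecaster reasoned that the two cyano groups would weaken the bonds. It expected them and the quaternary centre to lower the barrier a little. It also expected the partly formed arene ring to help at the transition state. It guessed one figure for the barrier from these points.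

I turn to the calculation now, one bond at a time. The reactant has C11-C2 at 1.58 Å at the reactant end of the path. The saddle point has C11-C2 at 2.13 Å at the transition state. The forecast of 2.35 Å for C11-C2 came out 0.22 Å too long.

Now the other bond. The optimised reactant has C6-C5 at 1.57 Å at the reactant end of the path. The computed saddle point has C6-C5 at 2.08 Å at the transition state. The forecast of 2.15 Å for C6-C5 came out 0.07 Å too long, which counts as a hit.

I look at the motion across the saddle point. It has a single imaginary frequency of 529i cm-1. C11-C2 makes up 43% of the stretching of the two breaking bonds in the imaginary mode. C6-C5 makes up 57% of the stretching of the two breaking bonds in the imaginary mode.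

How far has this structure come? I need a measure for that. Bond orders are Wiberg bond orders in the IAO basis and charges are IAO charges, at B3LYP-D3(BJ)/def2-SVP.

I begin with the two breaking bonds. The saddle point shows C11-C2 with a bond order of 0.45 at the transition state and C6-C5 with a bond order of 0.48. At C11 the ring has C11-C9 with a bond order of 1.18 and C11-C1 with a bond order of 1.15. At C6 it has C8-C6 with a bond order of 1.20 and C6-C10 with a bond order of 1.17. The two drawn double bonds have C9-C8 with a bond order of 1.68 and C10-C1 with a bond order of 1.47. The bridge has C5-C2 with a bond order of 1.42.

Now I put these on a scale. C11-C2 has covered 52% of the way to its product bond order. C6-C5 has covered 50% of the way to its product bond order. The two breaking bonds have made 51% of their change in bond order on average. The path runs in one stage. The blind forecast that the transition state would be early does not hold: this is a central transition state.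

I check the bridge carbons next. At one end the calculation has C5 with a charge of -0.23 e at the reactant end of the path and C5 with a charge of -0.26 e at the transition state. At the other end it has C2 with a charge of -0.23 e at the reactant end of the path and C2 with a charge of -0.27 e at the transition state.

Last comes the energy. What follows is electronic energy at B3LYP-D3(BJ)/def2-TZVP on geometries from B3LYP-D3(BJ)/def2-SVP in the gas phase wherever nothing else is named, with each barrier counted from the reactant at its lowest located minimum. Across the whole step the calculation gives a reaction energy of -5.6 kcal/mol in electronic energy between the separate, relaxed molecules of the two sides at B3LYP-D3(BJ)/def2-TZVP//B3LYP-D3(BJ)/def2-SVP in the gas phase. The saddle point stands at a barrier in electronic energy above the reactant at its lowest located minimum at B3LYP-D3(BJ)/def2-TZVP//B3LYP-D3(BJ)/def2-SVP in the gas phase that comes to 25.7 kcal/mol. The blind forecast of 35.0 kcal/mol for the barrier in electronic energy above the reactant at its lowest located minimum at B3LYP-D3(BJ)/def2-TZVP//B3LYP-D3(BJ)/def2-SVP in the gas phase came out 9.3 kcal/mol too high. With the geometries unchanged, a better level, ωB97M-V/def2-TZVP, gives this step a barrier of 34.6 kcal/mol and a reaction energy of +4.0 kcal/mol. In electronic energy the step is therefore uphill, not downhill.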